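The forecaster could see the structures, the bonds that change, the level and the medium. It could see no number of the calculation. I start where it started, with the drawing.

The reaction as drawn is `C[C@H:8](c1cccc(C(F)(F)F)c1)[OH:1].C[N:2]=[CH2:7]>>C[C:8](c1cccc(C(F)(F)F)c1)=[O:1].C[NH:2][CH3:7]`. As drawn, from left to right, this step is an uncatalysed transfer of two hydrogens from an alcohol to an imine. Partner A is `C[C@@H:8]([OH:1])c1cccc(C(F)(F)F)c1`, which bears O1, H1, H8 and C8, and partner B is `[CH2:7]=[N:2]C`, which bears N2 and C7.

I read the structures. C8 carries a methyl group, an aryl ring, O1 and H8. The ring bears a trifluoromethyl group in the meta position. N2 carries a methyl group and is double-bonded to C7. Two bonds form: H8-C7 and H1-N2. Two break: H8-C8 and O1-H1. C8-O1 rises to a double bond. C7-N2 drops to a single bond.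

Now the forecaster's reasoning. The forecaster reasoned that moving H8 as a hydride would be the demanding part. It argued that the trifluoromethyl group would make H8 less willing to leave, and that this would push the barrier up. The forecaster thought the whole cost would fall on a single transition state. It reasoned that stretching two bonds at once should be costly. It assumed the overall change would be slightly downhill. It concluded that the transition state should be central. It expected the forming bond to C7 to be slightly longer than the breaking bond to C8.

I turn to the calculation now, bond by bond. H8 stands between two carbons. I take the forming bond. The optimised structure has H8-C7 measuring 1.53 Å at the transition state. The forecast of 1.40 Å for H8-C7 is 0.13 Å shorter than the calculated value. The path ends with H8-C7 measuring 1.12 Å at the product end of the path.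

Now the breaking bond. In the calculation I find H8-C8 measuring 1.11 Å at the reactant end of the path, and the saddle point has H8-C8 measuring 1.27 Å at the transition state. The forecast of 1.30 Å for H8-C8 is 0.03 Å longer than the calculated value and counts as a hit.

The other hydrogen is H1. Its old bond shows O1-H1 measuring 0.98 Å at the reactant end of the path, and the saddle point has O1-H1 measuring 1.32 Å at the transition state. Its new bond has H1-N2 measuring 1.17 Å, and then H1-N2 measuring 1.02 Å at the product end of the path.

How far has each bond come? I need a yardstick. By bond order is meant the Wiberg bond order in the IAO basis, by charge the IAO charge, at B3LYP-D3(BJ)/def2-SVP. At H8 I find H8-C8 with a bond order of 0.59 at the transition state and H8-C7 with a bond order of 0.32. At H1 I find O1-H1 with a bond order of 0.33 and H1-N2 with a bond order of 0.56. The heavy atoms carry C8-O1 with a bond order of 1.25 and C7-N2 with a bond order of 1.47. H8-C8 stands at 37% of its change in bond order, and H8-C7 stands at 34% of its change in bond order. O1-H1 stands at 58% of its change in bond order, and H1-N2 stands at 57% of its change in bond order. On average the four forming and breaking bonds stand at 46% of their change in bond order. I also note a synchronicity of 0.84 at the transition state. Along the path the bonds change in one stage. The blind forecast that the transition state would be central holds: this is a central transition state.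

I turn to charge. Partner B has given up 0.04 e of charge at the transition state, and partner A has taken up 0.04 e of charge at the transition state. The frontier orbitals come next. The gap from the HOMO of partner B to the LUMO of partner A at B3LYP-D3(BJ)/def2-SVP, 5.8 eV, is smaller than the gap from the HOMO of partner A to the LUMO of partner B at B3LYP-D3(BJ)/def2-SVP, 7.0 eV.

Now the energy. I fix the convention: unless something else is named, barriers are counted from the complex of the two partners and given in electronic energy, in the gas phase, at ωB97M-V/def2-TZVP//B3LYP-D3(BJ)/def2-SVP. Partner A pays 54.8 kcal/mol of electronic energy to distort partner A into its transition-state shape at B3LYP-D3(BJ)/def2-SVP in the gas phase. Partner B pays 8.1 kcal/mol of electronic energy to distort partner B into its transition-state shape at B3LYP-D3(BJ)/def2-SVP in the gas phase. Against these two stands an electronic interaction energy of -47.1 kcal/mol between the two distorted partners at the transition state at B3LYP-D3(BJ)/def2-SVP in the gas phase. The step carries a reaction energy of -6.7 kcal/mol in electronic energy between the minima at the two ends of the path at ωB97M-V/def2-TZVP//B3LYP-D3(BJ)/def2-SVP in the gas phase. One other height belongs here, a barrier that comes to 15.9 kcal/mol in electronic energy above the separated molecules at B3LYP-D3(BJ)/def2-SVP in the gas phase. The height I have been working toward is the last one, and the calculation arrives at a barrier that comes to 37.4 kcal/mol in electronic energy above the complex of the two partners at ωB97M-V/def2-TZVP//B3LYP-D3(BJ)/def2-SVP in the gas phase. The blind forecast of 29.0 kcal/mol for the barrier in electronic energy above the complex of the two partners at ωB97M-V/def2-TZVP//B3LYP-D3(BJ)/def2-SVP in the gas phase lies 8.4 kcal/mol under the calculated value.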